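`CC1(C=O)CC[C:7](=[O+:2][O-:9])[CH2:5]C1`

H5-O9 has to form and H5-C5 has to break in `CC1(C=O)CC[C:7](=[O+:2][O-:9])[CH2:5]C1>>C[C@]1(C=O)CC[C:7]([O:2][OH:9])=[CH:5]C1`.

The step drawn here, read from left to right, is a 1,4-shift of a hydrogen from the syn alkyl group of a carbonyl oxide to its end oxygen.

What is the reactant? It is a six-membered carbon ring. One ring carbon, C7, carries the carbonyl oxide: C7 is double-bonded to O2, which bears the formal positive charge and is singly bonded to the end oxygen O9, which bears the formal negative charge. The ring carbon opposite C7 carries a methyl group and a formyl group.

Where does the migrating hydrogen start? C5 is a ring methylene bonded directly to C7, and H5 is one of its two hydrogens.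

Which other bonds change in the drawing? C5-C7 rises to a double bond, and C7-O2 drops to a single bond.

What is new in the product? It is a neutral ring alkene: C5 bears one hydrogen and the double bond to C7, C7 bears O2, and the end oxygen O9 bears the former H5.

On geometries from B3LYP-D3(BJ)/def2-SVP throughout: electronic energies in the gas phase, with barriers from the reactant at its lowest located minimum.

16.1 kcal/mol at B3LYP-D3(BJ)/def2-SVP, 15.5 kcal/mol at ωB97M-V/def2-TZVP: this step's barrier moves by -0.6 kcal/mol between the two.

The class's own record, 63 steps computed alike: a median move of 0.0 kcal/mol, eight of ten from -0.9 kcal/mol to +0.8 kcal/mol: this step lies inside that span.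

In the median the class hardly moves, by 0.0 kcal/mol: what matters is the allowance; what carries over to a next step computed alike is the barrier at B3LYP-D3(BJ)/def2-SVP plus the class's median, with an allowance of 0.9 kcal/mol, as an estimate of the barrier at ωB97M-V/def2-TZVP: in the class itself that held for eight of ten or more of the steps.

If nothing is added, this step's barrier at B3LYP-D3(BJ)/def2-SVP is 0.6 kcal/mol off the one at ωB97M-V/def2-TZVP; the median puts the sum at 16.1 kcal/mol, a distance of 0.6 kcal/mol: within the allowance.

This step is not among the 63 steps counted.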